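Student: How high is the barrier when these two molecules close a ring, and what does the transition state look like?

Tutor: Let me answer through somebody who tried it blind. On seeing the structures, the forecaster thought of a single kinetic event in which both new bonds would be made, though to unequal extents. Before we go through that reasoning, let us fix the names: partner A is `[CH2:8]=[O+:2][O-:3]`, which bears O2, O3 and C8, and partner B is `[CH2:1]=[C:7](F)C=O`, which bears C1 and C7. As drawn, the whole reaction is `[CH2:8]=[O+:2][O-:3].O=C[C:7](F)=[CH2:1]>>O=C[C@@:7]1(F)[O:3][O:2][CH2:8][CH2:1]1`. C8 is the methylene end of partner A and O3 is its terminal oxygen, the one drawn with the negative formal charge. C1 is the unsubstituted methylene end of the double bond in partner B, and C7 is the carbon that bears both the fluorine and the formyl group. C8-C1 forms and O3-C7 forms, so a five-membered ring with two neighbouring oxygens closes, giving `O=C[C@]1(F)CCOO1`.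

Now the reasoning. The forecaster argued that the formyl group and the fluorine would pull electron density out of the double bond, and that the empty orbital of the alkene would therefore be concentrated on its terminal carbon. It reasoned that the terminal oxygen of the other molecule would be the nucleophilic end and that its carbon would be the comparatively electrophilic one. In the orientation given, the forecaster judged that the oxygen would meet the less electrophilic carbon of the alkene. It expected this weaker match of orbitals to push the barrier up from the very small values that it thought usual for additions of this kind. It also expected the cost of organizing two molecules to add to the free energy counted from the complex. For the geometry, the forecaster pictured the substituents on the inner carbon keeping the oxygen further out, and it expected the carbon-carbon contact to be the closer of the two. Finally, the forecaster assumed that a great release of energy would go with the ring closure, so it expected a saddle point near the start of the path.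

Let us turn to the optimised saddle point, which has the exo shape, with the formyl carbonyl s-cis to the C1-C7 double bond, and take the carbon-carbon contact to begin with. The geometry shows C8-C1 measuring 2.42 Å at the transition state, against C8-C1 measuring 1.53 Å at the product end of the path. On this distance, the blind forecast of 2.20 Å for C8-C1 at the transition state is 0.22 Å shorter than the calculated value. The oxygen-carbon contact comes next: the same structure has O3-C7 measuring 2.50 Å, and the ring once closed has O3-C7 measuring 1.39 Å at the product end of the path. The blind forecast of 2.35 Å for O3-C7 at the transition state is 0.15 Å shorter than the calculated value and counts as a hit.

Lengths are one way to ask how far the bonds have come; bond orders are another. A word on definitions: the charges are IAO charges and the bond orders are of Wiberg's kind, in the IAO basis, at B3LYP-D3(BJ)/def2-SVP. Counted in this way, C8-C1 has made 18% of its change in bond order at the transition state, and O3-C7 has made 9% of its change in bond order. For the pair, on average the two forming bonds stand at 13% of their change in bond order. The two reacting bonds drawn double in the starting molecules can be read in the same way: the saddle point carries a bond order of 1.46 for C8-O2 and a bond order of 1.63 for C1-C7. As to where the saddle point lies along the path, the blind forecast that the transition state would be early holds: the saddle point is early.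

That leaves your question about the height. The convention comes before any energy: what follows is free energy (low modes after Grimme, 1 atm) at ωB97M-V/def2-TZVP on geometries from B3LYP-D3(BJ)/def2-SVP in the gas phase wherever nothing else is named, with each barrier counted from the complex of the two partners. For the whole ring closure the calculation finds a reaction energy in free energy (low modes after Grimme, 1 atm) between the minima at the two ends of the path at ωB97M-V/def2-TZVP//B3LYP-D3(BJ)/def2-SVP in the gas phase that comes to -63.1 kcal/mol. You may also ask what it costs to bend the two molecules into the shape they have at the saddle point, and what they get back from each other there. In that accounting, the 2.8 kcal/mol of electronic energy to distort partner A, the 2.0 kcal/mol of electronic energy to distort partner B and the electronic interaction energy of -14.1 kcal/mol between them add up to the barrier of -9.3 kcal/mol in electronic energy above the separated molecules at B3LYP-D3(BJ)/def2-SVP in the gas phase. Now the climb itself, counted from the complex: the computed profile has a 3.0 kcal/mol barrier in free energy (low modes after Grimme, 1 atm) above the complex of the two partners at ωB97M-V/def2-TZVP//B3LYP-D3(BJ)/def2-SVP in the gas phase. Set beside that number, the blind forecast of 13.0 kcal/mol for the barrier in free energy (low modes after Grimme, 1 atm) above the complex of the two partners at ωB97M-V/def2-TZVP//B3LYP-D3(BJ)/def2-SVP in the gas phase lies 10.0 kcal/mol over the calculated value.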